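How far along its path has the saddle point of this step come, and does that go with the rest of its class?

Start with the groups drawn at the reacting atoms: `O=c1o[cH:6][cH:5][cH:2][c:4]1F.C[Si](C)(C)[C:1]#[CH:9]>>C[Si](C)(C)[C:1]1=[CH:9][C@:4]2(F)C(=O)O[C@H:6]1[CH:5]=[CH:2]2`.

The step drawn here, read from left to right, is a Diels-Alder reaction of a 2-pyrone with an alkyne.

On the pyrone, `O=c1o[cH:6][cH:5][cH:2][c:4]1F`, four labelled ring atoms stand in a row: C4, C2, C5 and C6. C4 bears a fluorine atom and stands next to the ring carbonyl carbon. C6 bears a hydrogen atom and stands next to the ring oxygen. C2 and C5, between them, each bear a hydrogen atom. The carbonyl carbon and the ring oxygen are bonded to each other, and that closes a six-membered ring. The two ends of the labelled row therefore differ as drawn: one carries a halogen and is joined to the carbonyl carbon, the other carries hydrogen and is joined to the ring oxygen.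

On the alkyne, `[CH:9]#[C:1][Si](C)(C)C`, the two ends differ as well. C1 bears the trimethylsilyl group, and C9 bears a hydrogen atom.

Now the account of the step. The two molecules are joined at two places. C4-C9 forms, linking the carbon that bears fluorine to the alkyne end that bears hydrogen. C6-C1 forms, linking the carbon beside the ring oxygen to the alkyne end that bears the trimethylsilyl group. Two bonds form, and none breaks.

The remaining changes can be read from the drawn bonds. In the pyrone, C4-C2 drops to a single bond, C5-C6 drops to a single bond, and C2-C5 rises to a double bond. C9-C1, the triple bond of the alkyne, becomes a double bond.

The product is `C[Si](C)(C)[C:1]1=[CH:9][C@@:4]2(F)[CH:2]=[CH:5][C@@H:6]1OC2=O`. In it, C4, C9, C1, C6, C5 and C2 make up a six-membered carbon ring with two double bonds, C9-C1 and C2-C5. The carbonyl carbon and the ring oxygen remain bonded to C4 and C6 respectively, and they span that carbon ring as a bridge. C4 keeps its fluorine atom, C6 its hydrogen atom, and C1 its trimethylsilyl group.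

At B3LYP-D3(BJ)/def2-SVP in the gas phase: electronic energies, counted from the complex of the two partners; a bond's progress is the share made of its change in Wiberg bond order between the path's two ends. This step's barrier is 21.9 kcal/mol and its reaction energy -26.0 kcal/mol. The saddle point in numbers: C4-C9 2.15 Å (bond order 0.35) and C6-C1 2.25 Å (bond order 0.34). The 157 steps of its class, computed alike, have a median of 33% for how far the two forming bonds have come at the saddle point, and eight of ten lie between 31% and 35%; here it is 35% on the mean: this step lies at the upper edge of that span, within a point of its end. Of these steps the half with a reaction energy of -31.9 kcal/mol or under has its saddle points at a median of 32%, the other half at 34%: in this class the bonds have come less far at the saddle points of the more downhill steps; this step is of the less downhill half. Three classes, computed alike and ordered by their median reaction energies, each with that median and, behind it, the median of how far the bonds have come at its saddle points: 359 steps of the kind a 1,3-dipolar cycloaddition of an azimine to an alkyne: -50.3 kcal/mol, 30%; this step's own class, 157 steps: -31.9 kcal/mol, 33%; 256 steps of the kind a loss of dinitrogen from a 2,5-disubstituted tetrazole to a nitrile imine: +19.1 kcal/mol, 68%. Eight of ten or more of the steps of this step's class keep within 2 points of its median; allow for as much on a next step of the class; less far the more downhill that next step is.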